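In `C/[CH:9]=[C:2](/C)N.[H]/N=[CH:5]\[O:7]C>>[H]/N=[CH:5]\[C:2](C)(N)[CH:9](C)[O:7]C`, the alkene carries an amino group and a methyl group on C2 and a methyl group and one hydrogen on C9, while the imine carbon C5 of the other molecule carries one hydrogen and O7, the oxygen of a methoxy group, and the imine nitrogen bears a hydrogen of its own. The bonds that change in this step: a carbon-carbon bond forms, a carbon-oxygen bond forms, a carbon-oxygen bond breaks and a carbon-carbon double bond becomes a single bond; the members of its class, steps that start from two molecules, drawn from a public data set and recomputed here, share this pattern. In the steps of one class the same bonds change and the same ones share an atom; the members have at most 10 non-hydrogen atoms.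

Neither molecule as drawn contains a ring, and neither carries a formal charge. The reacting atoms are four: C2 and C9 of the alkene, joined by its double bond, and C5 and O7 of the other molecule, joined by a single bond. Two bonds form, C5-C2 and O7-C9, and one breaks, C5-O7, while C2-C9 drops to a single bond. At the saddle point these four atoms form a ring of four atoms. The methoxy oxygen O7 changes its carbon partner from C5 to C9, and C5 exchanges O7 for C2 as its singly bonded neighbour. In the product the two molecules have become one: C2 is a carbon without hydrogen, bound to the imine carbon C5, and C9 bears the methoxy group.

Electronic energies in the gas phase, barriers from the separated molecules; both levels on geometries from B3LYP-D3(BJ)/def2-SVP. This step's barrier reads 69.2 kcal/mol at B3LYP/def2-SVP and 61.8 kcal/mol at B3LYP-D3(BJ)/def2-SVP, a move by -7.4 kcal/mol. That move has a median of -6.4 kcal/mol in its class (179 steps computed alike) and runs from -8.1 kcal/mol to -5.2 kcal/mol in eight of ten: this step lies inside that span. Add the class's median to a barrier at B3LYP/def2-SVP: in eight of ten or more of these steps the sum lay within 1.7 kcal/mol of the barrier at B3LYP-D3(BJ)/def2-SVP; on a next step of the class allow for as much. This step's own barriers, 69.2 kcal/mol at B3LYP/def2-SVP and 61.8 kcal/mol at B3LYP-D3(BJ)/def2-SVP, differ by 7.4 kcal/mol; the class's median added gives a sum of 62.8 kcal/mol, 1.0 kcal/mol away: within the allowance. The 179 steps counted include this step.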